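Start with what sits on the four ring atoms of `C[C:2]1=[C:3](C)[C@@H:7](O)[C:4]1=O`. C2 and C3 share the ring double bond, and each carries a methyl group. C7 carries a hydroxyl group and a hydrogen. C4 is the carbonyl carbon, and it is joined to both C2 and C7. The product `C[C:2](=[C:4]=O)/[C:3](C)=[CH:7]/O` is an open chain, so the ring has to give way somewhere. C7-C4 breaks. C7-C3 rises to a double bond, which leaves the hydroxyl group on an alkene carbon. C3-C2 drops to a single bond. C4-C2 rises to a double bond, so C4 ends up doubly bonded to carbon on one side and to oxygen on the other. The four reacting atoms are the ring itself.

From the structures alone, the forecaster reasoned that all the electron reshuffling runs through the ring bonds and nothing else is made or broken. A single event with no intermediate was therefore expected. On the height of the climb, the forecaster argued that the lone pairs of the hydroxyl group on C7 would help the carbon whose bond is going. The forecaster thought that the carbonyl group at C4 makes the breaking bond a weak one to begin with. The methyl groups were expected to be electronic bystanders. The forecaster reasoned that opening the small ring and gaining conjugation would be set against the cost of a carbon-carbon single bond and of an unstable cumulated product. With no pull either way, it reasoned that the transition state should lie about midway.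

Now walk the path, keeping an eye on the one bond that goes. Two conventions come before the numbers: unless something else is named, an energy here is an electronic energy at B3LYP-D3(BJ)/def2-SVP in the gas phase, and a barrier is counted from the minimum at the reactant end of the path, and bond orders are Wiberg bond orders in the IAO basis.

How stretched is the ring bond in the opening part of the path, and what has that cost? In the calculation, 25% into the stretch of the path in which the bonds change, the electronic energy at B3LYP-D3(BJ)/def2-SVP in the gas phase stands at 12.3 kcal/mol above the minimum at the reactant end of the path; C7-C4 is 1.71 Å long (bond order 0.79).

Where is the top? According to the calculation, the transition state lies at 60% of the stretch of the path in which the bonds change. The climb comes out as a 23.6 kcal/mol barrier in electronic energy above the minimum at the reactant end of the path at B3LYP-D3(BJ)/def2-SVP in the gas phase. On the same geometries the calculation also gives a 28.2 kcal/mol barrier in electronic energy above the minimum at the reactant end of the path at ωB97M-V/def2-TZVP//B3LYP-D3(BJ)/def2-SVP in the gas phase. On the height, the blind forecast of 26.0 kcal/mol for the barrier in electronic energy above the minimum at the reactant end of the path at B3LYP-D3(BJ)/def2-SVP in the gas phase came out 2.4 kcal/mol too high. On the position of the top, the blind forecast that the transition state would be central holds: judged by how far the bond changes have come, the transition state is central.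

Past the top, the thing to look at is what remains between C7 and C4. In the calculation, 74% into the stretch of the path in which the bonds change, the electronic energy at B3LYP-D3(BJ)/def2-SVP in the gas phase stands at 19.7 kcal/mol above the minimum at the reactant end of the path; C7-C4 is 2.29 Å long (bond order 0.19).

That leaves the question of how the bond changes are spread along the way: the blind forecast that the path would run in one stage holds: along the path the bonds change in one stage.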